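The forecaster could see which atoms are joined and which bonds change; it could see no energy, no distance and no charge. The step as drawn is `N/[CH:7]=[CH:8]/[C:9](=O)[CH3:3]>>N[C@H:7]([CH:8]=[C:9]=O)[CH3:3]`.

What does the drawing alone settle? In the reactant the methyl carbon C3 is bonded to the carbonyl carbon C9, C9 to C8, and C8 by a double bond to C7, which bears the amino group. In the product C3 is bonded to C7, and C8, C9 and the oxygen form a chain of two cumulated double bonds. So C3-C7 forms and C3-C9 breaks, while C9-C8 rises to a double bond and C8-C7 drops to a single bond. At the transition state the reacting atoms C3, C7, C8 and C9 form a ring of four atoms.

What would such a shift cost? The forecaster reasoned that a methyl migrating over three atoms would be intrinsically difficult because it would have to reach both C7 and C9 at once. It reasoned that the orbital phases at those two ends would match poorly. The forecaster thought that the amino group would help only somewhat. The forecaster expected the product to lie clearly uphill, since it would give up the conjugated chain of the reactant. The forecaster concluded that the transition state should therefore lie toward the product side and be late. It expected the methyl to sit roughly midway between the two carbons, slightly closer to C7 than to C9. The forecaster inferred one figure for the barrier from these arguments.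

None of this can be tested until the saddle point itself is in hand. The optimised structure has a single imaginary frequency of 647i cm-1, and the path runs in one stage. Which motion does that frequency describe? Of the stretching of the two forming and breaking bonds in the imaginary mode, C3-C9 makes up 62%.

How long is the bond that breaks? The path starts from C3-C9 measuring 1.53 Å at the reactant end of the path and reaches C3-C9 measuring 2.08 Å at the transition state. The forecast of 2.12 Å for C3-C9 is 0.04 Å longer than the calculated value and counts as a hit.

And the bond that forms? The optimised structure has C3-C7 measuring 2.23 Å. The forecast of 2.02 Å for C3-C7 is 0.21 Å shorter than the calculated value. The path closes with C3-C7 measuring 1.53 Å at the product end of the path. Set side by side, C3-C9 at the transition state, 2.08 Å, is shorter than C3-C7, 2.23 Å. So the guess that the methyl would sit slightly closer to C7 than to C9 does not hold.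

How much does it cost to reach this structure? Before any figure, the terms: energies are given in electronic energy at ωB97M-V/def2-TZVP//B3LYP-D3(BJ)/def2-SVP in the gas phase, unless something else is named, and a barrier is counted from the minimum at the reactant end of the path. Does the figure stay put from one method to another? Keeping the structures of the saddle point and of the minima on both sides as B3LYP-D3(BJ)/def2-SVP gave them, the barrier in electronic energy above the minimum at the reactant end of the path in the gas phase is 72.2 kcal/mol at B3LYP-D3(BJ)/def2-SVP, 75.0 kcal/mol at M06-2X/def2-TZVP and 74.0 kcal/mol at ωB97M-V/def2-TZVP. The blind forecast of 66.0 kcal/mol for the barrier in electronic energy above the minimum at the reactant end of the path at ωB97M-V/def2-TZVP//B3LYP-D3(BJ)/def2-SVP in the gas phase lies 8.0 kcal/mol under the calculated value.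

How do the two ends of the path stand to each other? The step carries a 13.6 kcal/mol reaction energy in electronic energy between the minima at the two ends of the path at ωB97M-V/def2-TZVP//B3LYP-D3(BJ)/def2-SVP in the gas phase.

The last thing to ask is how far the bonds have come. Bond orders are Wiberg bond orders in the IAO basis and charges are IAO charges, at B3LYP-D3(BJ)/def2-SVP. The saddle point shows C3-C7 with a bond order of 0.36 at the transition state and C3-C9 with a bond order of 0.40. Along the chain the same structure has C9-C8 with a bond order of 1.50 and C8-C7 with a bond order of 1.12.

Where does the charge sit on the carbons involved? The calculation places a charge of -0.44 e on C3 at the reactant end of the path and a charge of -0.57 e on C3 at the transition state. The carbon that receives the methyl has a charge of 0.02 e on C7 at the reactant end of the path and a charge of 0.12 e on C7 at the transition state.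

In terms of progress, C3-C7 has made 36% of its change in bond order, and C3-C9 has made 59% of its change in bond order. The two forming and breaking bonds have made 47% of their change in bond order on average. As to the position of the saddle point along the path, the blind forecast that the transition state would be late does not hold: this is a central transition state.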